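`C[N-:9][N+:5]#[C:2]C(F)(F)F.FC(F)(F)Oc1ccc([C:3]#[N:1])cc1`

Start with the bonds that have to be made, C2-N1 and N9-C3, and find them in the reaction as drawn: `C[N-:9][N+:5]#[C:2]C(F)(F)F.FC(F)(F)Oc1ccc([C:3]#[N:1])cc1>>C[n:9]1[n:5][c:2](C(F)(F)F)[n:1][c:3]1-c1ccc(OC(F)(F)F)cc1`. The step drawn here, read from left to right, is a 1,3-dipolar cycloaddition of a nitrile imine to a cyano group.

What stands on the left? You have two molecules. The first, `C[N-:9][N+:5]#[C:2]C(F)(F)F`, is built on the chain N9, N5, C2: N9 carries the negative formal charge and a methyl group, N5 carries the positive formal charge, and C2 carries a trifluoromethyl group. N5-N9 is drawn as a single bond and C2-N5 as a triple bond. The second, `[N:1]#[C:3]c1ccc(OC(F)(F)F)cc1`, is a benzene ring with two groups para to each other: a trifluoromethoxy group and the cyano group, in which C3 is triple-bonded to N1.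

And on the right? You find one molecule, `C[n:9]1[n:5][c:2](C(F)(F)F)[n:1][c:3]1-c1ccc(OC(F)(F)F)cc1`, a triazole, whose five-membered ring runs through N9, N5, C2, N1 and C3. Which bonds are new? C2-N1 joins the carbon end of the chain to the nitrogen of the cyano group, and N9-C3 joins the nitrogen with the methyl group to the cyano carbon. Which bonds are gone? As drawn, no bond is lost outright. C2-N5 and N1-C3, each triple on the left, stand as ring bonds on the right. The formal charges on N9 and N5 are absent from the product as drawn. C3 is the atom that ties the new ring to the benzene ring.

Both levels are run on one set of geometries, from B3LYP-D3(BJ)/def2-SVP; the energies are electronic, in the gas phase; each reaction energy is taken between the separate, relaxed molecules of the two sides. The reaction energy of this step is -80.3 kcal/mol at B3LYP/def2-SVP, -86.8 kcal/mol at B3LYP-D3(BJ)/def2-SVP; the shift is -6.5 kcal/mol. Among the 76 steps counted for this class, the same change of level shifts the reaction energy by -6.4 kcal/mol in the median, by -7.6 kcal/mol to -4.6 kcal/mol in eight of ten; among those counted, this step lies inside that span. For a further step of this class, the reaction energy at B3LYP-D3(BJ)/def2-SVP is estimated as the one at B3LYP/def2-SVP less 6.4 kcal/mol, give or take 1.8 kcal/mol, that span's farthest reach from its median; that margin is on the change of level alone. This step by the rule: -80.3 kcal/mol less 6.4 kcal/mol comes to -86.7 kcal/mol, where B3LYP-D3(BJ)/def2-SVP gives -86.8 kcal/mol; the two values lie 0.1 kcal/mol apart, inside the margin; without the median shift the two values lie 6.5 kcal/mol apart.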